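Which bonds have to be made and broken in `c1ccc(-[c:7]2nc[cH:1][n:2][n:6]2)cc1.C[C:9]#[C:8]C=O>>C[c:9]1[cH:1]cn[c:7](-c2ccccc2)[c:8]1C=O.[N:2]#[N:6]`, and what does each molecule bring to the step?

Two bonds have to be made, C7-C8 and C1-C9, and two have to be broken, C7-N6 and N2-C1.

The step drawn here, read from left to right, is a Diels-Alder reaction of a triazine or pyridazine with an alkyne in which dinitrogen leaves in the same kinetic step.

From the saddle point the path followed at this level leads down to the aromatic ring and dinitrogen and passes the bicyclic adduct's geometry without stopping at a minimum.

Take the molecules one at a time. The molecule `c1ccc(-[c:7]2nc[cH:1][n:2][n:6]2)cc1` is a triazine: a six-membered ring of three nitrogen atoms and three carbon atoms, carrying a phenyl group. Its reacting carbons are C7, which bears the phenyl group and is bonded to N6, and C1, which bears a hydrogen atom and is bonded to N2. These two carbons stand opposite each other in the ring, and N2 and N6 are neighbours.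

The alkyne `C[C:9]#[C:8]C=O` is a chain of four carbon atoms with a triple bond between C8 and C9. C9 carries a methyl group, and C8 carries an aldehyde group.

Two molecules stand on the product side. The smaller one, `[N:2]#[N:6]`, is dinitrogen, made up of N2 and N6, which are joined there by a triple bond. The other, `C[c:9]1[cH:1]cn[c:7](-c2ccccc2)[c:8]1C=O`, is a pyridine, a six-membered ring with one nitrogen atom. In that ring C8 lies between C7 and C9, and C9 is bonded to C1. The ring nitrogen is the triazine nitrogen that carries no label, and it is bonded to C7.

Only the level of the energy changes: the geometries are those of B3LYP-D3(BJ)/def2-SVP; the comparison is of electronic energies in the gas phase; each reaction energy is taken between the separate, relaxed molecules of the two sides.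

The reaction energy of this step is -94.0 kcal/mol at B3LYP-D3(BJ)/def2-SVP, -98.1 kcal/mol at ωB97M-V/def2-TZVP: the reaction energy shifts by -4.1 kcal/mol.

Among the 156 steps counted for this class, the median shift is -2.1 kcal/mol and eight of ten fall between -3.2 kcal/mol and -1.1 kcal/mol; this step is among those counted and lies under that span.

Given a further step of the class, the estimate of the reaction energy at ωB97M-V/def2-TZVP is the value at B3LYP-D3(BJ)/def2-SVP less 2.1 kcal/mol, with a margin of 1.1 kcal/mol, as far as that span reaches from the median; that margin is on the change of level alone.

For this step the rule yields -94.0 kcal/mol less 2.1 kcal/mol, that is -96.1 kcal/mol; the calculation at ωB97M-V/def2-TZVP has -98.1 kcal/mol; the difference, 2.0 kcal/mol, is outside the margin.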